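I start from the drawing: `C1C[N+:4]([O-:7])=[CH:5]C1.CC(C)[C:6]#[C:8]C>>CC(C)[C:6]1=[C:8](C)[O:7][N:4]2CCC[C@H:5]21`. The left partner is a five-membered ring. N4 sits in that ring with a formal positive charge, and it carries O7 with a formal negative charge. C5 is the ring carbon double-bonded to N4, and it bears one hydrogen. On the alkyne, C6 bears an isopropyl group and C8 bears a methyl group.

As drawn, from left to right, this step is a 1,3-dipolar cycloaddition of a nitrone to an alkyne.

I commit to the bonds. C5-C6 forms and O7-C8 forms. C5-N4 drops to a single bond. C6-C8 is triple on the left and double on the right. The new ring holds N4, O7, C8, C6 and C5.

What would the structures lead one to expect? The forecaster reasoned that two alkyl groups leave the alkyne unactivated. It reasoned that the isopropyl group beside the ring carbon should add a cost. The forecaster thought the cyclic partner somewhat less flexible. It argued that the linear triple bond must bend toward the forming ring. These costs should all push the barrier up. For the reaction energy, the forecaster reasoned that new sigma bonds should outweigh the lost pi bonds. It expected the fused rings and the weak nitrogen-oxygen single bond to temper the gain.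

Now I need an energy. What follows is electronic energy at ωB97M-V/def2-TZVP on geometries from B3LYP-D3(BJ)/def2-SVP in the gas phase, with each barrier counted from the separated molecules, wherever nothing else is named. The calculation places the saddle point at a barrier that comes to 14.7 kcal/mol above the separated molecules, in electronic energy at ωB97M-V/def2-TZVP//B3LYP-D3(BJ)/def2-SVP in the gas phase. The blind forecast of 19.0 kcal/mol for the barrier in electronic energy above the separated molecules at ωB97M-V/def2-TZVP//B3LYP-D3(BJ)/def2-SVP in the gas phase was 4.3 kcal/mol too high.

I take the kinds of energy one at a time. First I get a barrier that comes to 15.9 kcal/mol above the separated molecules, in electronic energy with zero-point energy at ωB97M-V/def2-TZVP//B3LYP-D3(BJ)/def2-SVP in the gas phase. Then comes a barrier that comes to 15.3 kcal/mol above the separated molecules, in enthalpy at ωB97M-V/def2-TZVP//B3LYP-D3(BJ)/def2-SVP in the gas phase.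

The free energy of activation is the free-energy gap between the saddle point and its starting state, and it is the quantity that enters the rate. Here I write down a barrier that comes to 29.5 kcal/mol above the separated molecules, in free energy (harmonic, 1 atm) at ωB97M-V/def2-TZVP//B3LYP-D3(BJ)/def2-SVP in the gas phase. The treatment of the low modes brings a barrier that comes to 29.7 kcal/mol above the separated molecules, in free energy (low modes after Grimme, 1 atm) at ωB97M-V/def2-TZVP//B3LYP-D3(BJ)/def2-SVP in the gas phase. For the standard state I note a barrier that comes to 27.6 kcal/mol above the separated molecules, in free energy (harmonic, 1 M) at ωB97M-V/def2-TZVP//B3LYP-D3(BJ)/def2-SVP in the gas phase. The last entry of this kind is a barrier that comes to 27.8 kcal/mol above the separated molecules, in free energy (low modes after Grimme, 1 M) at ωB97M-V/def2-TZVP//B3LYP-D3(BJ)/def2-SVP in the gas phase.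

Where does the count start? The two partners can also form a complex, and that gives a second zero. Counted from the complex of the two partners the barrier in electronic energy at B3LYP-D3(BJ)/def2-SVP in the gas phase is 8.2 kcal/mol higher than counted from the separated molecules. One caution: in a basis of this size each partner borrows the other's basis functions once the two are close, which lowers the complex and the transition state by a few kcal/mol against the separated molecules (basis-set superposition). I go back to my main numbers now. From the complex I have a barrier that comes to 20.9 kcal/mol above the complex of the two partners, in electronic energy at ωB97M-V/def2-TZVP//B3LYP-D3(BJ)/def2-SVP in the gas phase. The same zero gives a barrier that comes to 24.4 kcal/mol above the complex of the two partners, in free energy (harmonic, 1 atm) at ωB97M-V/def2-TZVP//B3LYP-D3(BJ)/def2-SVP in the gas phase.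

The path ends at `CC1=C(C(C)C)[C@@H]2CCCN2O1`. I get a reaction energy that comes to -41.4 kcal/mol between the minima at the two ends of the path, in electronic energy at ωB97M-V/def2-TZVP//B3LYP-D3(BJ)/def2-SVP in the gas phase. The smaller basis gives a reaction energy that comes to -38.1 kcal/mol between the minima at the two ends of the path, in electronic energy at B3LYP-D3(BJ)/def2-SVP in the gas phase. The separated sides show a reaction energy that comes to -48.1 kcal/mol between the separate, relaxed molecules of the two sides, in electronic energy at ωB97M-V/def2-TZVP//B3LYP-D3(BJ)/def2-SVP in the gas phase. The blind forecast of -36.0 kcal/mol for the reaction energy in electronic energy between the separate, relaxed molecules of the two sides at ωB97M-V/def2-TZVP//B3LYP-D3(BJ)/def2-SVP in the gas phase was 12.1 kcal/mol too high.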